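In `C1CC[C:8](=[CH2:7])[C:5](=[CH2:6])C1.c1ccc([CH:4]=[S:3])cc1>>c1ccc([C@H:4]2[CH2:6][C:5]3=[C:8](CCCC3)[CH2:7][S:3]2)cc1` there are two bonds to make, C6-C4 and C7-S3, and no bond is lost altogether. As drawn, from left to right, this step is a hetero-Diels-Alder reaction of a diene with a thiocarbonyl compound. The diene is a cyclohexane ring with a methylene group on each of two neighbouring ring carbons: C5 carries the methylene carbon C6, C8 carries the methylene carbon C7, and the ring bond C5-C8 between them is drawn single. Its partner is the sulfur analogue of benzaldehyde, with the carbon-sulfur double bond C4-S3. C4 carries the phenyl group and one hydrogen, and S3 has no substituent. The product side holds one molecule, in which a new six-membered ring made up of C4, C6, C5, C8, C7 and S3 shares an edge with the cyclohexane ring. The new bond C6-C4 links one methylene end of the diene to the carbon of the thiocarbonyl group. The new bond C7-S3 links the second methylene end to sulfur. C4-S3 drops to a single bond, which makes S3 a ring sulfide sulfur. C6-C5 drops to a single bond, and C8-C7 drops to a single bond as well. C5-C8 rises to a double bond, and this double bond lies on the edge shared by the two rings. C4 is a stereocentre in the product, drawn as one enantiomer.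

Both reaction energies are taken between the separate, relaxed molecules of the two sides, the reactant side's energy being taken off the product side's; the class is one in which two molecules become one; geometries, harmonic frequencies and energies are all computed at B3LYP-D3(BJ)/def2-SVP in the gas phase; 298.15 K, every species an ideal gas at 1 atm; the entropy term means minus the temperature times the entropy of the product side less that of the reactant side, so lost entropy shows as a plus. A correction of +17.1 kcal/mol leads from this step's reaction energy of -39.1 kcal/mol in electronic energy to -22.0 kcal/mol in free energy. The entropy term alone comes to +13.9 kcal/mol: the product is one molecule where two moved and turned freely, and that motion is now vibration; beside the entropy term stands +3.2 kcal/mol of zero-point energy and thermal enthalpy. Leaving the class aside and counting all 30,148 computed steps in which two molecules become one, none larger than 28 non-hydrogen atoms, +18.1 kcal/mol is the median correction, and from +16.0 kcal/mol to +19.8 kcal/mol lie four in five; so the rule by the count of molecules reads, for a step of no known class: its electronic reaction energy plus 18.1 kcal/mol, with 2.1 kcal/mol as the margin. That margin comes from the classes counted, most of them cycloadditions, and does not hold for every class: many steps that join two molecules add only about 15 kcal/mol. Among 160 counted steps of this class the median correction is +17.9 kcal/mol; +16.9 kcal/mol to +18.9 kcal/mol holds four in five; this step's own correction lies inside that range. The class's own rule puts the reaction energy in free energy of a further step of the class at its electronic reaction energy plus 17.9 kcal/mol, margin 1.0 kcal/mol, and at least four in five of the counted corrections lie that near the median; neither margin says how accurate a reaction energy is at this level: each measures the spread of the correction. On this step, by the count of molecules alone, -39.1 kcal/mol plus 18.1 kcal/mol gives -21.0 kcal/mol, which lies 1.0 kcal/mol from the computed -22.0 kcal/mol: inside the count's margin of 2.1 kcal/mol. The class's rule yields -39.1 kcal/mol plus 17.9 kcal/mol, that is -21.2 kcal/mol, and leaves 0.8 kcal/mol to the computed -22.0 kcal/mol: inside the class's margin of 1.0 kcal/mol; here the class's rule comes nearer.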